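In the reaction `C[N+:1](C)([CH2-:6])[CH2:9][CH2:5]C(F)(F)F>>C[N:1](C)[CH3:6].FC(F)(F)[CH:5]=[CH2:9]`, N1 bears two methyl groups and the methylene carbons C6 and C9, and C5, next to C9, bears the trifluoromethyl group. As drawn, from left to right, this step is an alpha',beta elimination of a free ammonium ylide over five centres, the ylide carbon taking the beta hydrogen, giving an alkene and a tertiary amine. The reactant `[CH2-:6][N+:1](C)(C)[CH2:9][CH2:5]C(F)(F)F` is a single molecule with formal charges on adjacent atoms: plus on N1 and minus on C6. Its chain runs from N1 through C9 to C5, and C5 carries two hydrogens, of which H5 is the one that reacts. H5 passes from C5 to C6: the C5-H5 bond breaks and the new H5-C6 bond forms. In the same step the C9-N1 bond breaks, and C5-C9 rises to a double bond. Neither product carries a formal charge. One product, `C[N:1](C)[CH3:6]`, is trimethylamine, in which N1 bears three methyl groups, C6 being one of them with H5 as its third hydrogen. The other, `[CH2:9]=[CH:5]C(F)(F)F`, is an alkene with a double bond between C5 and C9; C9 is its methylene end, and C5 bears one hydrogen and the trifluoromethyl group. As its zero a barrier has the reactant at its lowest located minimum; all barriers rest on electronic energies from B3LYP-D3(BJ)/def2-SVP; the structures are the gas-phase ones throughout, and a solvent model is laid on them in single-point calculations. From the gas phase to a conductor-like polarizable continuum model of acetonitrile this step's barrier goes from 2.4 kcal/mol to 7.6 kcal/mol, and the shift is +5.2 kcal/mol. In the class as counted, 35 steps, the shift of the barrier has +6.3 kcal/mol as its median and +4.5 kcal/mol to +7.9 kcal/mol as the span of eight in ten; this step belongs to those counted and lies within that span. If a further step of this class is in question, the class's rule gives that step's barrier in the conductor-like model of acetonitrile as the one in the gas phase plus 6.3 kcal/mol, plus or minus 1.8 kcal/mol (so far does the span reach from its median); the margin is as wide as the shift scatters in the class and says nothing of a model's accuracy. Carried out on this step, the rule gives 2.4 kcal/mol plus 6.3 kcal/mol, that is 8.7 kcal/mol, while the conductor-like model of acetonitrile gives 7.6 kcal/mol; the two lie 1.1 kcal/mol apart, inside the margin; had nothing been added, 5.2 kcal/mol would lie between the two.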